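The bonds to be made and broken can be read from the reaction as drawn, `[F:5][C:1][F:4].O=C(C(F)(F)F)[C:2]#[C:7]c1ccccc1>>O=C(C(F)(F)F)[C:2]1=[C:7](c2ccccc2)[C@:1]1([F:5])[F:4]`: two bonds are made, C1-C2 and C1-C7, and none is broken. As drawn, from left to right, this step is an addition of a singlet carbene to an alkyne (a cyclopropene forms). The two molecules are difluorocarbene and a ketone that carries an alkyne. In the carbene, C1 has two bonds, one to F5 and one to F4, and it bears no hydrogen and no formal charge. These two fluorine atoms are the only substituents of C1. The second molecule reads as a chain. At one end stands a trifluoromethyl group, joined to a carbonyl carbon. That carbonyl carbon is joined to C2, C2 is joined by a triple bond to C7, and C7 is joined to a phenyl ring. Neither C2 nor C7 bears a hydrogen. C2 bears the trifluoroacetyl group and C7 bears the phenyl ring, so the two ends of the triple bond carry different groups. C1 has to bond to both of these ends, and it is the one atom common to the two new bonds. C2-C7 is a triple bond in the alkyne and a double bond in the product. The carbonyl group, the trifluoromethyl group and the phenyl ring have no part in the bonds that the drawing changes. Nothing leaves: every atom of both molecules is present in the product. What is new in the product is a three-membered ring of C1, C2 and C7, with its double bond between C2 and C7. C1 now has four bonds, to C2, C7, F5 and F4. B3LYP-D3(BJ)/def2-SVP for energies, geometries and harmonic frequencies alike, ideal gases at 298.15 K and 1 atm each; in this class two molecules meet at the saddle point, and barriers count from the separated molecules. A Gibbs free energy of activation adds to the electronic barrier the changes in zero-point energy, thermal enthalpy and, times minus the temperature, entropy. In electronic energy 4.5 kcal/mol, in free energy 15.8 kcal/mol: this reaction's correction comes to +11.3 kcal/mol. By itself the entropy term is +10.8 kcal/mol: two molecules that moved freely are one unit at the saddle point, and that motion is now vibration. 35 reactions of the class are counted: their median correction is +11.8 kcal/mol, and four of five run from +10.7 kcal/mol to +12.3 kcal/mol; here it lies inside that range. Adding 11.8 kcal/mol to the electronic barrier of each of these reactions gave the one in free energy to within 1.1 kcal/mol in at least four cases in five: the margin to keep. This reaction's own sum, 16.3 kcal/mol, misses the computed 15.8 kcal/mol by 0.5 kcal/mol: inside the margin.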